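Student: A paper quotes one barrier for this cycloaddition, so how high is that barrier once the level of theory is changed?

Tutor: Let us read the structures before any number. The whole step is `F[C:1]([CH:6]=[CH2:7])=[CH2:9].O=C[C:5](Cl)=[CH2:4]>>O=C[C@@:5]1(Cl)[CH2:7][CH:6]=[C:1](F)[CH2:9][CH2:4]1`. In the diene `F[C:1]([CH:6]=[CH2:7])=[CH2:9]` the fluorine sits on C1, an inner carbon of the four-carbon chain, and the two ends C7 and C9 are plain methylene groups. In the other molecule, `O=C[C:5](Cl)=[CH2:4]`, C5 carries both the chlorine and the aldehyde group, while C4 is an unsubstituted methylene end. The product `O=C[C@@:5]1(Cl)[CH2:7][CH:6]=[C:1](F)[CH2:9][CH2:4]1` is a six-membered carbocycle as drawn. To get there, C7-C5 forms and C9-C4 forms. C7-C6, C1-C9 and C5-C4 each drop to a single bond, and C6-C1 rises to a double bond, so the fluorine ends up on the ring's remaining double bond and C5 becomes a stereocentre bearing chlorine and the aldehyde group. At the saddle point the reacting atoms form a ring of six atoms, the approach is exo, and the diene is s-cis.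

Now your question splits in two. How high is the barrier at the level that located these geometries? And what do the other levels give as single points on the same set of optimised structures, saddle point and minima alike? A convention is needed at this point: barriers are counted from the separated molecules; unless something else is named they are given in electronic energy, in the gas phase, at B3LYP-D3(BJ)/def2-SVP. For the geometry's own level the calculation finds a barrier of 9.5 kcal/mol in electronic energy above the separated molecules at B3LYP-D3(BJ)/def2-SVP in the gas phase, and the step ends with a reaction energy of -47.8 kcal/mol in electronic energy between the separate, relaxed molecules of the two sides at B3LYP-D3(BJ)/def2-SVP in the gas phase.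

Keep the name of the functional and take the other basis set. The result is a barrier of 9.0 kcal/mol in electronic energy above the separated molecules at B3LYP-D3(BJ)/6-31G(d)//B3LYP-D3(BJ)/def2-SVP in the gas phase. Set against the starting level, in electronic energy in the gas phase, the change from B3LYP-D3(BJ)/def2-SVP to B3LYP-D3(BJ)/6-31G(d)//B3LYP-D3(BJ)/def2-SVP moves the barrier, counted from the separated molecules, by 0.5 kcal/mol, which counts as about the same.

Next comes the second functional with the original basis set, which yields a barrier of 7.6 kcal/mol in electronic energy above the separated molecules at PBE0-D3(BJ)/def2-SVP//B3LYP-D3(BJ)/def2-SVP in the gas phase. Here in electronic energy in the gas phase, the change from B3LYP-D3(BJ)/def2-SVP to PBE0-D3(BJ)/def2-SVP//B3LYP-D3(BJ)/def2-SVP lowers the barrier, counted from the separated molecules, by 1.9 kcal/mol. Its companion number is a reaction energy of -57.9 kcal/mol in electronic energy between the separate, relaxed molecules of the two sides at PBE0-D3(BJ)/def2-SVP//B3LYP-D3(BJ)/def2-SVP in the gas phase.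

The third functional appears with two basis sets. With one of them the single points return a barrier of 15.2 kcal/mol in electronic energy above the separated molecules at ωB97X-D/6-311+G(d,p)//B3LYP-D3(BJ)/def2-SVP in the gas phase. As for the difference, in electronic energy in the gas phase, the change from B3LYP-D3(BJ)/def2-SVP to ωB97X-D/6-311+G(d,p)//B3LYP-D3(BJ)/def2-SVP raises the barrier, counted from the separated molecules, by 5.7 kcal/mol. With the other we have a barrier of 16.8 kcal/mol in electronic energy above the separated molecules at ωB97X-D/def2-TZVP//B3LYP-D3(BJ)/def2-SVP in the gas phase. For this final level, in electronic energy in the gas phase, the change from B3LYP-D3(BJ)/def2-SVP to ωB97X-D/def2-TZVP//B3LYP-D3(BJ)/def2-SVP raises the barrier, counted from the separated molecules, by 7.3 kcal/mol.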